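I look at the drawing. `C[C:2](=[CH2:1])[N-:6][N+:3]#[C:7]c1ccc(F)cc1>>C[C:2]1=[N:6][N:3]=[C:7](c2ccc(F)cc2)[CH2:1]1`. A methyl group sits on C2, and C2 carries the methylene end C1 through a double bond. C2 is also joined to N6, which bears the formal negative charge. N6 is joined to N3, which bears the formal positive charge. N3 is tied by a triple bond to C7, and C7 carries the fluorophenyl ring. So C1 and C7 are the two ends of the chain.

C7-C1 forms, and that is the one new bond. N6-C2 rises to a double bond. C2-C1 drops to a single bond. C7-N3 is drawn triple on the left and double on the right. The product as drawn has a five-membered ring, and both formal charges are gone from it. The step drawn here, read from left to right, is a 1,5-electrocyclisation of an N-vinyl nitrile imine.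

Now I set my questions. How high is the climb to the saddle point? Does that height stay put when I change the kind of energy? And from which zero do I count it?

I fix the convention now: the level is ωB97M-V/def2-TZVP//B3LYP-D3(BJ)/def2-SVP in the gas phase and the energies are given in electronic energy, unless something else is named; a barrier is counted from the reactant at its lowest located minimum. The calculation finds a 12.8 kcal/mol barrier above the reactant at its lowest located minimum, in electronic energy at ωB97M-V/def2-TZVP//B3LYP-D3(BJ)/def2-SVP in the gas phase. I commit to that as my starting number and walk through the kinds of energy in order.

Zero-point energy is the vibrational energy that a molecule keeps even in its lowest state. Putting it in, I arrive at a 12.2 kcal/mol barrier above the reactant at its lowest located minimum, in electronic energy with zero-point energy at ωB97M-V/def2-TZVP//B3LYP-D3(BJ)/def2-SVP in the gas phase. Enthalpy comes next, and for it I write down an 11.5 kcal/mol barrier above the reactant at its lowest located minimum, in enthalpy at ωB97M-V/def2-TZVP//B3LYP-D3(BJ)/def2-SVP in the gas phase. Now free energy. I note a 13.8 kcal/mol barrier above the reactant at its lowest located minimum, in free energy (harmonic, 1 atm) at ωB97M-V/def2-TZVP//B3LYP-D3(BJ)/def2-SVP in the gas phase. I change the treatment of the low modes and note a 13.1 kcal/mol barrier above the reactant at its lowest located minimum, in free energy (low modes after Grimme, 1 atm) at ωB97M-V/def2-TZVP//B3LYP-D3(BJ)/def2-SVP in the gas phase. The standard state is the last switch. With the harmonic treatment I get a 13.8 kcal/mol barrier above the reactant at its lowest located minimum, in free energy (harmonic, 1 M) at ωB97M-V/def2-TZVP//B3LYP-D3(BJ)/def2-SVP in the gas phase. With the low modes after Grimme I get a 13.1 kcal/mol barrier above the reactant at its lowest located minimum, in free energy (low modes after Grimme, 1 M) at ωB97M-V/def2-TZVP//B3LYP-D3(BJ)/def2-SVP in the gas phase.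

I turn to the zero. The reactant as drawn is one molecule. The path itself has a minimum at its reactant end, and that minimum is a starting point of its own. From it I count a 12.8 kcal/mol barrier above the minimum at the reactant end of the path, in electronic energy at ωB97M-V/def2-TZVP//B3LYP-D3(BJ)/def2-SVP in the gas phase.

My last question is where the step leads. The path ends at the product `CC1=NN=C(c2ccc(F)cc2)C1`. The step has a reaction energy of -41.1 kcal/mol between the minima at the two ends of the path, in electronic energy at B3LYP-D3(BJ)/def2-SVP in the gas phase. It has a reaction energy of -52.3 kcal/mol between the minima at the two ends of the path, in electronic energy at ωB97M-V/def2-TZVP//B3LYP-D3(BJ)/def2-SVP in the gas phase.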